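`CC[S:9]([CH2:6][CH3:2])=[N:8]S(=O)(=O)c1cccnc1`

Two ethyl groups sit on S9 in the reaction as drawn, `CC[S:9]([CH2:6][CH3:2])=[N:8]S(=O)(=O)c1cccnc1>>[CH2:2]=[CH2:6].CC[S:9][NH:8]S(=O)(=O)c1cccnc1`, and the same sulfur is double-bonded to N8, whose other partner is a sulfonyl sulfur.

The step drawn here, read from left to right, is a syn elimination of a sulfilimine over five centres, the nitrogen taking the beta hydrogen, giving an alkene and a sulfenamide.

In the reactant, one of the two ethyl groups carries labels: C6 is its methylene carbon, bonded to S9, and C2 is its methyl carbon, bearing H2 alongside two unnamed hydrogens. The sulfonyl sulfur on N8 has two doubly bonded oxygens and a pyridine ring as its further partners. That ring has six atoms, one of them nitrogen, and it is attached through a ring carbon separated from the ring nitrogen by one other carbon. The product side holds two molecules. One is ethene, made of C2 and C6 with two hydrogens on each carbon. The other is the sulfenamide, in which S9 bears the unlabelled ethyl group and N8, while N8 bears S9, the former H2 and the sulfonyl group. New on the product side is H2-N8: H2 passes from C2 to N8, and H2-C2 is lost. C6-S9 breaks as well, which parts the two carbons of ethene from the sulfur. C2-C6, drawn single in the reactant, rises to a double bond. The sulfur-nitrogen link between S9 and N8 is drawn double on the left and single on the right. S9 has three bonded partners on the left and two on the right; N8 has two on the left and three on the right.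

The two levels differ in how the energy is computed, not in the structures: the geometries are those of B3LYP-D3(BJ)/def2-SVP; by reaction energy is meant the difference between the separate, relaxed molecules of the two sides; all energies are electronic energies in the gas phase. For this step the calculation gives a reaction energy of 2.2 kcal/mol at B3LYP-D3(BJ)/def2-SVP and of 8.0 kcal/mol at ωB97M-V/def2-TZVP: the reaction energy shifts by +5.8 kcal/mol. For this class (95 counted steps), the shift has its median at +4.6 kcal/mol; +3.8 kcal/mol to +5.8 kcal/mol holds eight of ten; this step, one of those counted, lies at the upper end of that span. On a further step of the class, its reaction energy at B3LYP-D3(BJ)/def2-SVP plus 4.6 kcal/mol stands for the one at ωB97M-V/def2-TZVP, with a margin of 1.2 kcal/mol, that span's farthest reach from its median; what the margin covers is the shift's spread among the counted steps, not the error of either level. For this step the rule yields 2.2 kcal/mol plus 4.6 kcal/mol, that is 6.8 kcal/mol, where ωB97M-V/def2-TZVP gives 8.0 kcal/mol, a gap of 1.2 kcal/mol, inside the margin; if the 4.6 kcal/mol is left out, the gap comes to 5.8 kcal/mol.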